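The structures as drawn place one group on each of two reacting carbons. In `c1ccc(C/[CH:7]=[S+:4]/[O-:5])cc1` the carbon C7 carries a hydrogen and a benzyl group, whose methylene links C7 to a phenyl ring. C7 is doubly bonded to S4, and S4 is singly bonded to O5, with a formal positive charge on S4 and a formal negative charge on O5. The benzyl group stands trans to O5 across the C7-S4 double bond. In `CC(=O)[C:1]#[CH:8]` the triple bond C1-C8 is terminal: C8 carries a hydrogen and C1 carries an acetyl group, whose carbonyl carbon is bonded directly to C1 and bears a methyl group.

Two bonds form in this step: C7-C8 joins the benzyl-bearing carbon to the hydrogen-bearing alkyne carbon, and O5-C1 joins the oxygen end of the first molecule to the acetyl-bearing carbon. In the same step C7-S4 drops to a single bond and C8-C1 drops to a double bond. No bond is drawn as broken: S4 and O5 stay joined, and the product as drawn carries no formal charges.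

The product is `CC(=O)[C:1]1=[CH:8][C@@H:7](Cc2ccccc2)[S:4][O:5]1`. It contains a five-membered ring of one sulfur, one oxygen and three carbons. Going round it from O5, the ring runs through C1, C8, C7 and S4. The acetyl group ends on C1, the ring carbon bonded to O5 and doubly bonded to C8. C8 keeps its hydrogen. C7 is now a stereocentre, bearing its hydrogen and the benzyl group between C8 and S4. S4 carries no substituent outside the ring. The phenyl ring and the carbonyl group of the acetyl substituent take part in none of these bond changes as drawn.

For this reaction's class there is a card, counted over 44 reactions that we computed ourselves; as drawn, each is a 1,3-dipolar cycloaddition of a sulfine (a thiocarbonyl oxide) to an alkyne, and each has a path that joins its two ends; all of them are computed here along the path that bonds the substituted carbon of the alkyne to the oxygen end of the dipole, and vary in the group trans to the oxygen on the thiocarbonyl S-oxide's hydrogen-bearing carbon and in the group on the triple bond. A barrier counts from the separated molecules; all energies are electronic, at ωB97M-V/def2-TZVP//B3LYP-D3(BJ)/def2-SVP in the gas phase. The card's barriers have a median of 17.9 kcal/mol; eight of ten lie between 15.9 kcal/mol and 20.4 kcal/mol. The card's test on itself: each member is left out in turn and given the median of the others; the mean absolute error is 1.3 kcal/mol, and 75% of the estimates lie within two kcal/mol. Made without this reaction, the estimate is 18.0 kcal/mol. The barrier from the calculation itself is 16.8 kcal/mol. This barrier lies inside the span in which eight of ten of the card's barriers lie. The estimate is 1.2 kcal/mol too high; this miss is about as large as the card's mean error, 1.3 kcal/mol. At the saddle point, C7-C8: between 2.06 Å and 2.24 Å in eight of ten of the card's reactions, 2.10 Å by the card's estimate, 2.09 Å in the calculation; O5-C1: between 2.13 Å and 2.42 Å in eight of ten of the card's reactions, 2.36 Å by the card's estimate, 2.35 Å in the calculation. As judged by how far its bonds have changed, the saddle point is early.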